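The groups on and next to the reacting atoms can be read off the drawing: `COC(=O)C[C@H:4](C)[C:3](=O)[CH:2]=[N+:5]=[N-:7]>>COC(=O)C[C@H:4](C)[CH:2]=[C:3]=O.[N:5]#[N:7]`. As drawn, from left to right, this step is a Wolff rearrangement. On the reactant side stands one molecule, a methyl ester whose chain ends in a diazo ketone. C3 is the ketone carbon: it bears the carbonyl oxygen and is bonded to C4 and to C2. C4 is a stereocentre that carries one hydrogen, a methyl group and the methylene group leading to the ester. C2 carries one hydrogen and is double-bonded to N5, and N5 is double-bonded to N7; N5 bears the formal positive charge and N7 the formal negative charge. On the product side stand two molecules. One is a ketene, with its cumulated unit running from C2 through C3 to the oxygen. The other is dinitrogen, uncharged and made up of N5 and N7. C4-C2 forms as the new bond. C4-C3 breaks, and C2-N5 is lost as well. C3-C2 rises to a double bond, and N5-N7, drawn double in the reactant, is drawn triple in the product. Each reaction energy is taken between the separate, relaxed molecules of the two sides; both levels are run on one set of geometries, from B3LYP-D3(BJ)/def2-SVP; all energies are electronic energies in the gas phase. This step's reaction energy reads -30.3 kcal/mol at M06-2X/def2-TZVP and -31.8 kcal/mol at ωB97M-V/def2-TZVP; the shift is -1.5 kcal/mol. Within the class, over 110 counted steps, the median shift is -1.4 kcal/mol, with eight of ten between -1.6 kcal/mol and -1.2 kcal/mol; this step, one of those counted, lies inside that span. With a further step of this class in hand, take 1.4 kcal/mol off the value at M06-2X/def2-TZVP, and the result estimates its reaction energy at ωB97M-V/def2-TZVP; the margin is 0.2 kcal/mol, as far as that span reaches from the median; it is the shift's spread that the margin measures: how near either level comes to the true value is another matter. On this step: -30.3 kcal/mol less 1.4 kcal/mol gives -31.7 kcal/mol, against -31.8 kcal/mol at ωB97M-V/def2-TZVP; the difference, 0.1 kcal/mol, is inside the margin.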